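Draw the two reactions side by side, the way you would plan them. The methyl member is `C/[CH:3]=[CH:8]/[CH:7]=[CH2:1].O=C(C1CC1)[CH:2]=[CH2:9]>>C[C@@H:3]1[CH:8]=[CH:7][CH2:1][C@H:2](C(=O)C2CC2)[CH2:9]1`, and the methoxy member is `CO/[CH:3]=[CH:8]/[CH:7]=[CH2:1].O=C(C1CC1)[CH:2]=[CH2:9]>>CO[C@@H:3]1[CH:8]=[CH:7][CH2:1][C@H:2](C(=O)C2CC2)[CH2:9]1`. Both use the same ketone, `[CH2:9]=[CH:2]C(=O)C1CC1`. In it, C2 carries the carbonyl group with its cyclopropane ring, and C9 is a bare methylene end. The diene end C1 is a bare methylene as well. The one change sits on C3, an atom that gains a bond: it carries a methyl group in one member and a methoxy group, bound through its oxygen, in the other. Two bonds form, C1-C2 and C3-C9. In the same step C7-C8 rises to a double bond, while C1-C7, C8-C3 and C2-C9 each drop to a single bond. Each member is followed through an endo transition state, with the ketone's carbonyl group s-cis to the C2-C9 double bond.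

From the structures alone, the forecaster reasoned that both groups would push electrons into the diene. The forecaster judged the methoxy oxygen a stronger donor than the methyl group. A stronger donor should narrow the orbital gap to the ketone and should increase charge transfer. The forecaster assumed that the two groups would be comparable in size. The forecaster expected the methoxy member to have the lower barrier, and it guessed a figure for the gap.

Unless the sentence names something else, read every energy as electronic energy at ωB97M-V/def2-TZVP on geometries from B3LYP-D3(BJ)/def2-SVP in the gas phase and every barrier as measured from the separated molecules. Concerning the direction of the effect, the blind forecast that the methoxy member would have the lower barrier does not hold: the barrier in electronic energy above the separated molecules at ωB97M-V/def2-TZVP//B3LYP-D3(BJ)/def2-SVP in the gas phase for the methoxy member, 16.8 kcal/mol, is higher than that for the methyl member, 15.4 kcal/mol. The blind forecast of 3.5 kcal/mol for the gap by which the methoxy member would lie below the other, both barriers taken in electronic energy above the separated molecules at ωB97M-V/def2-TZVP//B3LYP-D3(BJ)/def2-SVP in the gas phase, came out 4.9 kcal/mol too large. Going from the methyl group to the methoxy group on C3, the barrier in electronic energy above the separated molecules at ωB97M-V/def2-TZVP//B3LYP-D3(BJ)/def2-SVP in the gas phase of the methoxy member lies 1.4 kcal/mol above that of the methyl member.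

Now open up the transition states themselves. For these, the charges are IAO charges and the bond orders are of Wiberg's kind, in the IAO basis, at B3LYP-D3(BJ)/def2-SVP. The group stands on C3. The bond to ask about at once is C3-C9, the new bond on that very carbon. The two members are about the same in the C3-C9 distance, the charge on C1 and the charge on C2, all at the transition state. Then comes C1-C2, at the other end of the diene. C1-C2 at the transition state of the methoxy member, 2.30 Å, is shorter than that bond at the transition state of the methyl member, 2.44 Å. Within the methyl member, C3-C9 at the transition state of the methyl member, 2.10 Å, is shorter than C1-C2, 2.44 Å, and at the transition state of the methyl member, C1-C2 is less advanced than C3-C9. Within the methoxy member, C1-C2 at the transition state of the methoxy member, 2.30 Å, is longer than C3-C9, 2.11 Å. As for the position along the path, the transition state is early in both members.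

Back on the carbon that carries the group, the charge on C3 at the transition state of the methoxy member, 0.10 e, is more positive than that at the transition state of the methyl member, -0.08 e. Its bonding partner C9 shows a charge of -0.25 e on C9 at the transition state of the methyl member and a charge of -0.27 e on C9 at the transition state of the methoxy member.

The step ends in the ring products `C[C@@H]1C=CC[C@H](C(=O)C2CC2)C1` and `CO[C@@H]1C=CC[C@H](C(=O)C2CC2)C1`. For these two, the reaction energy in electronic energy between the separate, relaxed molecules of the two sides at ωB97M-V/def2-TZVP//B3LYP-D3(BJ)/def2-SVP in the gas phase for the methyl member, -45.6 kcal/mol, is lower than that for the methoxy member, -42.0 kcal/mol. The geometry calculation carries barriers of its own: the barrier in electronic energy above the separated molecules at B3LYP-D3(BJ)/def2-SVP in the gas phase for the methyl member, 9.2 kcal/mol, is lower than that for the methoxy member, 10.8 kcal/mol.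

And the C1-C2 distance at the transition state beside the barrier?

In this pair the lower barrier in electronic energy above the separated molecules at ωB97M-V/def2-TZVP//B3LYP-D3(BJ)/def2-SVP in the gas phase goes with the longer C1-C2 distance at the transition state.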